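How high is the barrier of this step, when one saddle point can be quoted as several different numbers? Let us take it slowly and start with the drawing: `Clc1ccc([N:4]=[N+:1]=[N-:2])cc1.Br[C:5]#[CH:6]>>Clc1ccc(-[n:4]2[n:1][n:2][cH:6][c:5]2Br)cc1`. On the left, N4 is the azide nitrogen that carries the chlorophenyl ring, N2 is the far end of the azide chain, and N1 stands between them. In the alkyne, C5 carries the bromine and C6 carries a hydrogen. Two bonds form, N4-C5 and N2-C6, and the product holds a ring of five atoms, with the bromine on C5 right next to the aryl-bearing N4.

The step drawn here, read from left to right, is a 1,3-dipolar cycloaddition of an azide to an alkyne.

What should such a step cost, and what should it release? The forecaster reasoned that two pi bonds would turn into two sigma bonds inside a new ring. The step should therefore run strongly downhill. The forecaster judged that the bromine and the chlorophenyl ring would disturb this only mildly. The forecaster thought that bending the linear azide and the linear alkyne would dominate the barrier. Contact between the aryl ring and the bromine should add a little to it, so the forecaster expected a barrier slightly above that of an unsubstituted case.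

To compare anything we need a convention: unless something else is named, barriers are counted from the separated molecules and given in electronic energy, in the gas phase, at ωB97M-V/def2-TZVP//B3LYP-D3(BJ)/def2-SVP. The calculation finds a barrier that comes to 20.1 kcal/mol above the separated molecules, in electronic energy at ωB97M-V/def2-TZVP//B3LYP-D3(BJ)/def2-SVP in the gas phase. The blind forecast of 28.0 kcal/mol for the barrier in electronic energy above the separated molecules at ωB97M-V/def2-TZVP//B3LYP-D3(BJ)/def2-SVP in the gas phase turned out 7.9 kcal/mol too high.

Where else could the count start? The two partners can settle into a complex, a minimum at the reactant end of the path, and that minimum is a starting point of its own. From there the climb comes out as a barrier that comes to 24.3 kcal/mol above the complex of the two partners, in electronic energy at ωB97M-V/def2-TZVP//B3LYP-D3(BJ)/def2-SVP in the gas phase. Counted from the complex of the two partners the barrier in electronic energy at B3LYP-D3(BJ)/def2-SVP in the gas phase is 5.9 kcal/mol higher than counted from the separated molecules. The depth of the complex is no sharp number here: in a double-zeta basis close partners borrow each other's basis functions, and that lowers both the complex and the transition state by a few kcal/mol against the separated molecules.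

Now keep the same structures and change the method alone. On the geometries optimised at B3LYP-D3(BJ)/def2-SVP, the saddle point's and those of the minima on both sides, the barrier in electronic energy above the separated molecules in the gas phase comes to 14.1 kcal/mol at B3LYP-D3(BJ)/def2-SVP, 18.8 kcal/mol at B3LYP/6-31G(d), 14.3 kcal/mol at PBE0-D3(BJ)/def2-SVP, 22.3 kcal/mol at ωB97X-D/def2-TZVP and 20.1 kcal/mol at ωB97M-V/def2-TZVP. Set each of three methods against the one that produced the geometries. In electronic energy in the gas phase, the change from B3LYP-D3(BJ)/def2-SVP to B3LYP/6-31G(d)//B3LYP-D3(BJ)/def2-SVP raises the barrier, counted from the separated molecules, by 4.7 kcal/mol. Then, in electronic energy in the gas phase, the change from B3LYP-D3(BJ)/def2-SVP to PBE0-D3(BJ)/def2-SVP//B3LYP-D3(BJ)/def2-SVP moves the barrier, counted from the separated molecules, by 0.2 kcal/mol: the two values count as about the same. And in electronic energy in the gas phase, the change from B3LYP-D3(BJ)/def2-SVP to ωB97X-D/def2-TZVP//B3LYP-D3(BJ)/def2-SVP raises the barrier, counted from the separated molecules, by 8.2 kcal/mol.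

Where does the step lead? It ends in the triazole ring of `Clc1ccc(-n2nncc2Br)cc1`. The step has a reaction energy of -68.9 kcal/mol between the minima at the two ends of the path, in electronic energy at ωB97M-V/def2-TZVP//B3LYP-D3(BJ)/def2-SVP in the gas phase. Its path also carries a reaction energy of -66.4 kcal/mol between the minima at the two ends of the path, in electronic energy at B3LYP-D3(BJ)/def2-SVP in the gas phase. The calculation adds a reaction energy of -73.2 kcal/mol between the separate, relaxed molecules of the two sides, in electronic energy at ωB97M-V/def2-TZVP//B3LYP-D3(BJ)/def2-SVP in the gas phase. The blind forecast of -55.0 kcal/mol for the reaction energy in electronic energy between the separate, relaxed molecules of the two sides at ωB97M-V/def2-TZVP//B3LYP-D3(BJ)/def2-SVP in the gas phase turned out 18.2 kcal/mol too high.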